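`N#Cc1cccc(-c2cc[c:3](-[c:4]3[n:8][o:6][c:2](=O)[o:1]3)cn2)c1`

Look at the drawing first. C4 is the ring carbon of a five-membered dioxazolone ring, and it carries the pyridine ring through C3. Its neighbours in the five-membered ring are N8 and O1. N8 is bonded to O6, and O6 and O1 both sit on C2, which also carries the carbonyl oxygen. The pyridine ring has a cyanophenyl group on the carbon next to its nitrogen.

The step as drawn is `N#Cc1cccc(-c2cc[c:3](-[c:4]3[n:8][o:6][c:2](=O)[o:1]3)cn2)c1>>N#Cc1cccc(-c2cc[c:3]([N:8]=[C:4]=[O:1])cn2)c1.O=[C:2]=[O:6]`.

As drawn, from left to right, this step is a loss of carbon dioxide from a dioxazolone to an isocyanate (the Lossen type).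

Reading the two sides, C3-C4, N8-O6 and C2-O1 break and C3-N8 forms. The pyridine ring moves from C4 to N8, C4 ends up as the middle carbon of the isocyanate, and C2 leaves with two oxygens as carbon dioxide.

The forecaster reasoned that the nitrogen-oxygen bond was weak. It thought the pyridyl group would migrate well to nitrogen, but that the pyridine nitrogen and the cyano group would make the shift somewhat less favourable. It expected a barrier typical of heterocycles that keep at room temperature and fragment on heating. The forecaster also expected the step to give off energy. It reasoned that carbon dioxide and a conjugated aryl isocyanate were very stable products, and that a weak nitrogen-oxygen bond was given up.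

To put numbers on this, barriers are counted from the reactant at its lowest located minimum; unless something else is named they are given in electronic energy, in the gas phase, at ωB97M-V/def2-TZVP//B3LYP-D3(BJ)/def2-SVP. The calculation finds a barrier in electronic energy above the reactant at its lowest located minimum at ωB97M-V/def2-TZVP//B3LYP-D3(BJ)/def2-SVP in the gas phase that comes to 44.5 kcal/mol. The blind forecast of 33.0 kcal/mol for the barrier in electronic energy above the reactant at its lowest located minimum at ωB97M-V/def2-TZVP//B3LYP-D3(BJ)/def2-SVP in the gas phase came out 11.5 kcal/mol too low.

Counting zero-point motion brings a barrier in electronic energy with zero-point energy above the reactant at its lowest located minimum at ωB97M-V/def2-TZVP//B3LYP-D3(BJ)/def2-SVP in the gas phase that comes to 41.3 kcal/mol. The enthalpy figure is a barrier in enthalpy above the reactant at its lowest located minimum at ωB97M-V/def2-TZVP//B3LYP-D3(BJ)/def2-SVP in the gas phase that comes to 42.0 kcal/mol. For free energy, the number to hold on to is a barrier in free energy (harmonic, 1 atm) above the reactant at its lowest located minimum at ωB97M-V/def2-TZVP//B3LYP-D3(BJ)/def2-SVP in the gas phase that comes to 40.3 kcal/mol.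

The treatment of low modes after Grimme places each vibration's entropy between that of a harmonic oscillator and that of a free rotor, the softer the vibration the closer to the rotor, while zero-point energy and enthalpy stay harmonic. That treatment gives a barrier in free energy (low modes after Grimme, 1 atm) above the reactant at its lowest located minimum at ωB97M-V/def2-TZVP//B3LYP-D3(BJ)/def2-SVP in the gas phase that comes to 40.6 kcal/mol. Changing the standard state gives a barrier in free energy (harmonic, 1 M) above the reactant at its lowest located minimum at ωB97M-V/def2-TZVP//B3LYP-D3(BJ)/def2-SVP in the gas phase that comes to 40.3 kcal/mol, and making both changes gives a barrier in free energy (low modes after Grimme, 1 M) above the reactant at its lowest located minimum at ωB97M-V/def2-TZVP//B3LYP-D3(BJ)/def2-SVP in the gas phase that comes to 40.6 kcal/mol.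

Now the choice of method. Keeping the structures of the saddle point and of the minima on both sides as B3LYP-D3(BJ)/def2-SVP gave them, the barrier in electronic energy above the reactant at its lowest located minimum in the gas phase is 42.0 kcal/mol at B3LYP-D3(BJ)/def2-SVP, 46.6 kcal/mol at M06-2X/6-311+G(d,p), 42.7 kcal/mol at ωB97X-D/6-311+G(d,p) and 44.5 kcal/mol at ωB97M-V/def2-TZVP. Two of these deserve a direct look beside the starting method. Set against B3LYP-D3(BJ)/def2-SVP, M06-2X/6-311+G(d,p)//B3LYP-D3(BJ)/def2-SVP raises the barrier, counted from the reactant at its lowest located minimum, by 4.6 kcal/mol, both in electronic energy in the gas phase. Set against B3LYP-D3(BJ)/def2-SVP, ωB97X-D/6-311+G(d,p)//B3LYP-D3(BJ)/def2-SVP moves the barrier, counted from the reactant at its lowest located minimum, by 0.7 kcal/mol, which counts as about the same, both in electronic energy in the gas phase.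

Solvent comes last. Going from the gas phase to a conductor-like polarizable continuum model of acetonitrile at B3LYP-D3(BJ)/def2-SVP, in electronic energy, moves the barrier, counted from the reactant at its lowest located minimum, by 0.1 kcal/mol, which counts as about the same, and going from the gas phase to the SMD (solvation model based on density) continuum model of acetonitrile at B3LYP-D3(BJ)/def2-SVP, in electronic energy, moves the barrier, counted from the reactant at its lowest located minimum, by 0.3 kcal/mol, which counts as about the same. In the other solvent, going from the gas phase to a conductor-like polarizable continuum model of toluene at B3LYP-D3(BJ)/def2-SVP, in electronic energy, moves the barrier, counted from the reactant at its lowest located minimum, by 0.1 kcal/mol, which counts as about the same, and going from the gas phase to the SMD (solvation model based on density) continuum model of toluene at B3LYP-D3(BJ)/def2-SVP, in electronic energy, moves the barrier, counted from the reactant at its lowest located minimum, by 0.0 kcal/mol, which counts as about the same.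

That leaves where the step leads. The path has a reaction energy of -41.6 kcal/mol in electronic energy between the minima at the two ends of the path at ωB97M-V/def2-TZVP//B3LYP-D3(BJ)/def2-SVP in the gas phase. The calculation shows a reaction energy of -47.0 kcal/mol in electronic energy between the minima at the two ends of the path at B3LYP-D3(BJ)/def2-SVP in the gas phase. The step has a reaction energy of -38.9 kcal/mol in electronic energy between the separate, relaxed molecules of the two sides at ωB97M-V/def2-TZVP//B3LYP-D3(BJ)/def2-SVP in the gas phase. The blind forecast of -58.0 kcal/mol for the reaction energy in electronic energy between the separate, relaxed molecules of the two sides at ωB97M-V/def2-TZVP//B3LYP-D3(BJ)/def2-SVP in the gas phase came out 19.1 kcal/mol too low.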